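`CO[C:9]1=[C:1](Cl)[CH2:4][O:2][C:8](=O)[CH2:3]1>>CO[C:9]([C:1](Cl)=[CH2:4])=[CH2:3].O=[C:8]=[O:2]`

`CC(=O)c1ccc([C:9]2=[C:1](Cl)[CH2:4][O:2][C:8](=O)[CH2:3]2)cc1>>CC(=O)c1ccc([C:9]([C:1](Cl)=[CH2:4])=[CH2:3])cc1.O=[C:8]=[O:2]`

One class holds both reactions shown: taken from left to right as drawn, either one is a retro-hetero-Diels-Alder loss of carbon dioxide from a 3,6-dihydro-2-pyranone to a diene.

The single change between the two drawings is the group on C9: a methoxy group in the methoxy member, a 4-acetylphenyl group in the 4-acetylphenyl member. The left-hand side of each reaction is one molecule, a six-membered ring with one ring oxygen, a carbonyl carbon and an alkene carbon bearing chlorine. The right-hand side of each is two molecules: an open-chain chlorinated diene carrying the changed group, and carbon dioxide. The bond changes are the same for both members, so one list does. C3-C8 breaks and C4-O2 breaks, and with those two bonds gone there is no pyranone ring on the right. C3-C9 rises to a double bond, C1-C4 rises to a double bond, and O2-C8 rises to a double bond. C9-C1 drops to a single bond. Now the group's place. It is bonded directly to C9 on both sides, and C9 is itself an atom whose bonds change: a ring atom on the left, an inner carbon of the diene on the right. C3, the atom that loses C8, is its neighbour. In the methoxy member the atom on C9 is the methoxy oxygen. In the 4-acetylphenyl member it is a benzene ring carbon, and the acetyl group stands at the position opposite on that benzene ring, further off from the atoms whose bonds change.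

Lower means further towards the negative; at 1.0 kcal/mol or less apart, two reaction energies are too close to call; neither kind of energy has structures of its own: structures and harmonic frequencies are those of B3LYP-D3(BJ)/def2-SVP; either member's reaction energy is a difference between the separate, relaxed molecules of the two sides: right-hand side less left-hand side; the level B3LYP-D3(BJ)/def2-SVP and the gas phase are common to the four reaction energies; each free energy is that of ideal gases at 1 atm and 298.15 K; both reactions split one molecule into two; the entropy gained with the new free motion enters only the free energy, with a minus sign. The reaction energies in electronic energy are -1.4 kcal/mol (the methoxy member) and 3.1 kcal/mol (the 4-acetylphenyl member); the two differ by 4.5 kcal/mol, with the methoxy member the lower. The methoxy member's reaction energy in free energy amounts to -15.6 kcal/mol, the 4-acetylphenyl member's to -11.7 kcal/mol, so that the methoxy member lies 3.9 kcal/mol lower. The 4-acetylphenyl member's reaction energy less the methoxy member's equals the energy of an exchange on paper, in which the 4-acetylphenyl member's reaction runs forwards and the methoxy member's backwards. As the kind of energy changes, the methoxy member's reaction energy shifts by -14.2 kcal/mol, the 4-acetylphenyl member's by -14.8 kcal/mol; the difference between the two changes by 0.6 kcal/mol, from +4.5 kcal/mol to +3.9 kcal/mol. For this class the count runs over 300 pairs, which draw on 247 reactions: one reaction energy shifts by 14.4 kcal/mol and a pair's difference by 0.5 kcal/mol (median sizes); in eight pairs out of ten the difference changes by 1.2 kcal/mol at most; of 215 pairs with a lower member in electronic energy, that member is still the lower in free energy in 176, the other one in 1, and the call is too close in 38; that count includes this pair. Given a further pair from this class, the difference in free energy can be put equal to the one in electronic energy, a rule that is off by 1.2 kcal/mol or less eight times out of ten; in 176 of the 215 ranked pairs the lower member stays the same; the 0.5 kcal/mol of a difference compares with 14.4 kcal/mol for a reaction energy on its own: at least double; what is measured is the change of the kind of energy, not the error of the harmonic treatment. Carried over unchanged, this pair's difference would be off by 0.6 kcal/mol, within the 1.2 kcal/mol allowed; the ranking is the same both times: the methoxy member lies lower in electronic energy and in free energy.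

How often such an estimate holds was counted on some computed cases of the class; for further cases it may hold less often.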